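Question: what does "the barrier" of the addition of `[CH2:2]=[CH:1][CH:7]=[CH2:6]` to `O=C1[CH:4]=[CH:3]C(=O)C(Cl)=C1` mean, and which numbers can carry that name?

The bonds change within a ring of six atoms: C1, C2, C4, C3, C6 and C7. C2-C4 forms and C6-C3 forms, which joins the two methylene ends of the diene `[CH2:2]=[CH:1][CH:7]=[CH2:6]` to the unsubstituted double bond of `O=C1[CH:4]=[CH:3]C(=O)C(Cl)=C1`. C2-C1 drops to a single bond, C7-C6 drops to a single bond and C4-C3 drops to a single bond, while C1-C7 rises to a double bond. The product is `O=C1C=C(Cl)C(=O)[C@@H]2CC=CC[C@H]12`, and the transition state is endo. There is one saddle point. How high does it lie, in which kind of energy, and counted from where?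

A convention comes before any value: energies are given in electronic energy at ωB97M-V/def2-TZVP//B3LYP-D3(BJ)/def2-SVP in the gas phase, unless something else is named, and a barrier is counted from the separated molecules. Under that convention the calculation finds a 12.5 kcal/mol barrier in electronic energy above the separated molecules at ωB97M-V/def2-TZVP//B3LYP-D3(BJ)/def2-SVP in the gas phase.

Now the kind of energy is varied, while the starting point stays. Zero-point energy is the vibrational energy that a molecule keeps even in its ground vibrational state. With this term included, the computed value is a 14.5 kcal/mol barrier in electronic energy with zero-point energy above the separated molecules at ωB97M-V/def2-TZVP//B3LYP-D3(BJ)/def2-SVP in the gas phase. The next kind is enthalpy, where the same saddle point stands as a 13.6 kcal/mol barrier in enthalpy above the separated molecules at ωB97M-V/def2-TZVP//B3LYP-D3(BJ)/def2-SVP in the gas phase. What does free energy make of it? The harmonic treatment yields a 27.5 kcal/mol barrier in free energy (harmonic, 1 atm) above the separated molecules at ωB97M-V/def2-TZVP//B3LYP-D3(BJ)/def2-SVP in the gas phase. With the low modes treated differently the result is a 28.0 kcal/mol barrier in free energy (low modes after Grimme, 1 atm) above the separated molecules at ωB97M-V/def2-TZVP//B3LYP-D3(BJ)/def2-SVP in the gas phase. Changing the standard state as well leads to a 26.1 kcal/mol barrier in free energy (low modes after Grimme, 1 M) above the separated molecules at ωB97M-V/def2-TZVP//B3LYP-D3(BJ)/def2-SVP in the gas phase.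

Next comes the starting point of the count. How high is the saddle point when the two molecules have already met? In the optimised structures it appears as a 15.5 kcal/mol barrier in electronic energy above the complex of the two partners at ωB97M-V/def2-TZVP//B3LYP-D3(BJ)/def2-SVP in the gas phase. In free energy from the same zero, the answer is a 19.1 kcal/mol barrier in free energy (harmonic, 1 atm) above the complex of the two partners at ωB97M-V/def2-TZVP//B3LYP-D3(BJ)/def2-SVP in the gas phase. How far apart do the two zeros lie at the level of the geometries? There, counted from the complex of the two partners the barrier in electronic energy at B3LYP-D3(BJ)/def2-SVP in the gas phase is 5.7 kcal/mol higher than counted from the separated molecules. One caution: in a basis of this size each partner borrows the other's basis functions once the two are close, which lowers the complex and the transition state by a few kcal/mol against the separated molecules (basis-set superposition).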